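`C1CCC([C@@H:6]([CH:4]=[CH2:8])[S:7][C:5]#[N:1])C1>>C1CCC(/[CH:6]=[CH:4]/[CH2:8][N:1]=[C:5]=[S:7])C1`

`Clc1ccccc1[C@H:6]([CH:4]=[CH2:8])[S:7][C:5]#[N:1]>>Clc1ccccc1/[CH:6]=[CH:4]/[CH2:8][N:1]=[C:5]=[S:7]`

As drawn, from left to right, either reaction is a [3,3]-sigmatropic rearrangement of an allylic cyanate or thiocyanate to an isocyanate or isothiocyanate.

Same in both: the starting molecule is an allylic thiocyanate. C6 is a stereocentre carrying one hydrogen, the sulfur S7 and a vinyl unit made of C4 and C8, with C8 as the terminal methylene carbon. S7 bears the cyano group, C5 triple-bonded to N1. N1-C8 forms and S7-C6 breaks in the same step, and the reacting atoms N1, C5, S7, C6, C4 and C8 form a ring of six atoms at the transition state. Around that ring, C5-S7 rises to a double bond, C6-C4 rises to a double bond, C4-C8 drops to a single bond, and N1-C5 drops from triple to double. The one change is the group on C6. The cyclopentyl member has a saturated five-membered carbon ring there, joined through one ring carbon. The 2-chlorophenyl member has a benzene ring there, with chlorine on the ring carbon next to the point of attachment. Either group sits directly on a reacting atom: C6 loses S7 and takes C4 as its double-bond partner. In each product, the isothiocyanate group hangs on C8, and the double bond between C6 and C4 is drawn trans.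

Which barrier is the lower is said only for gaps over 1.0 kcal/mol; both members' barriers are counted from the reactant at its lowest located minimum; the energies at both levels rest on the geometries optimised at B3LYP-D3(BJ)/def2-SVP; the numbers compared are electronic energies in the gas phase.

The barriers at B3LYP-D3(BJ)/def2-SVP are 16.3 kcal/mol for the cyclopentyl member and 12.8 kcal/mol for the 2-chlorophenyl member: the two lie 3.5 kcal/mol apart, and the 2-chlorophenyl member has the lower barrier.

The cyclopentyl member comes to a barrier of 16.5 kcal/mol at B3LYP-D3(BJ)/def2-TZVP, the 2-chlorophenyl member to one of 13.5 kcal/mol; between the two lies a gap of 3.0 kcal/mol, the 2-chlorophenyl member being the lower.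

Set against B3LYP-D3(BJ)/def2-SVP, B3LYP-D3(BJ)/def2-TZVP moves the cyclopentyl member's barrier by +0.2 kcal/mol and the 2-chlorophenyl member's by +0.7 kcal/mol; the gap, the 2-chlorophenyl member's barrier less the cyclopentyl member's, goes from -3.5 kcal/mol to -3.0 kcal/mol: a move of 0.5 kcal/mol.

For the 206 pairs counted in this class, which 148 reactions make up, the median size of a barrier's move is 2.0 kcal/mol, that of a gap's move 0.4 kcal/mol; 0.7 kcal/mol or less is the move of eight gaps in ten; among the 141 pairs with a called gap at B3LYP-D3(BJ)/def2-SVP the order is the same at B3LYP-D3(BJ)/def2-TZVP for 134, the other way round for none and too close to call for 7; the count takes in this pair too.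

When a further pair of the class is taken up, the gap at B3LYP-D3(BJ)/def2-SVP carries over to B3LYP-D3(BJ)/def2-TZVP as it is, within 0.7 kcal/mol in eight cases of ten; a barrier by itself moves by 2.0 kcal/mol in the median, at least twice as far as a gap (0.4 kcal/mol); the 0.7 kcal/mol comes from the spread of the gaps' moves and says nothing of the error of either level.

This pair's gap moves by 0.5 kcal/mol, within the allowance of 0.7 kcal/mol; the order of the two holds, with the 2-chlorophenyl member the lower at B3LYP-D3(BJ)/def2-SVP as at B3LYP-D3(BJ)/def2-TZVP.

How often such an estimate holds was counted on some computed cases of the class; for further cases it may hold less often.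

B3LYP-D3(BJ)/def2-TZVP puts the barriers too low: on the same geometries ωB97M-V/def2-TZVP gives 24.8 kcal/mol for the cyclopentyl member and 23.2 kcal/mol for the 2-chlorophenyl member.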